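In `COC(=O)[C:9]1=[C:3](Oc2ccccc2)[CH2:8][S:1](=O)(=O)[CH2:2]1>>COC(=O)[C:9]([C:3](Oc1ccccc1)=[CH2:8])=[CH2:2].O=[S:1]=O`, the sulfur atom S1 carries two oxygens, each drawn with a double bond, and its two remaining bonds go to the methylene carbons C2 and C8, each of which bears two hydrogens and no other group. C2 is joined to C9, which carries a methoxycarbonyl group through the carbonyl carbon. C8 is joined to C3, which carries a phenoxy group through its oxygen. C9 and C3 are joined to each other by the double bond of the ring, and the two groups on them differ, so the two sides of the sulfur are unlike as drawn. The reactant is a cyclic sulfone with five ring atoms, one sulfur and four carbons. In the reaction, C8-S1 and C2-S1 break, and the sulfur leaves with its two oxygens as sulfur dioxide, the second product. In the carbon skeleton that stays behind, C8-C3 rises to a double bond, as does C9-C2, and C3-C9 drops to a single bond. The ring is open: the new molecule is a diene, with C2 and C8 as terminal methylene ends.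

For this reaction's class there is a card (a summary in numbers, counted over reactions of one class), made from 32 reactions that we computed ourselves; as drawn, each is a cheletropic loss of sulfur dioxide from a 3-sulfolene to a diene; all of them start from a 3,4-disubstituted 3-sulfolene with a methoxy, methoxycarbonyl, phenyl or trifluoromethyl group on a double-bond carbon of the ring; each holds 14 to 20 non-hydrogen atoms in all. From one of the card's reactions to the next the group on the other double-bond carbon changes. The level is ωB97M-V/def2-TZVP//B3LYP-D3(BJ)/def2-SVP in the gas phase, the energies are electronic, and a barrier counts from the minimum at the reactant end of the path. The card's barriers have a median of 33.7 kcal/mol; eight of ten lie between 33.2 kcal/mol and 35.6 kcal/mol. The card checks itself: one member is left out and estimated by the median of the rest, and so each in turn; the mean miss is 1.3 kcal/mol, and 81% of the members are met within two kcal/mol. Without this reaction in the count the card's median, its estimate, is 33.7 kcal/mol. This reaction's barrier from the calculation itself is 33.5 kcal/mol. This reaction's barrier falls inside the span of eight of ten of the card's barriers. The estimate came out 0.2 kcal/mol too high, a miss smaller than the card's mean error of 1.3 kcal/mol. The card tells the two breaking bonds by their length: in each of its reactions the shorter one and the longer one; at the saddle point, the shorter breaking bond (C8-S1 here) spans 2.09 Å to 2.30 Å over the card's middle eight tenths, is estimated at 2.23 Å and calculated at 2.21 Å; the longer breaking bond (C2-S1 here) spans 2.35 Å to 2.45 Å over the card's middle eight tenths, is estimated at 2.40 Å and calculated at 2.44 Å.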